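Let us begin with what the forecaster could see and what it could not. It had the structures, the bonds that change, the level, the medium and the question, and it had no number from the calculation. So we put on the board what it had:

`CO[C@@:2]12[CH:10]=[CH:1][C@@H:7]([C:9](=O)[O:8]1)[CH:5]=[C:4]2C(C)=O>>CO[c:2]1[cH:10][cH:1][cH:7][cH:5][c:4]1C(C)=O.O=[C:9]=[O:8]`

The step drawn here, read from left to right, is a retro-Diels-Alder loss of carbon dioxide from the bicyclic adduct of a 2-pyrone and an alkyne.

Now we read the drawing together. C2 carries the methoxy group and is bonded to O8, C4 and C10. C7 carries a hydrogen and is bonded to C9, C1 and C5. O8 and C9, with the carbonyl oxygen on C9, form a bridge across the carbocycle. That carbocycle has six members: C2, C10, C1, C7, C5 and C4. It holds two drawn double bonds, and the acetyl group stands on C4. The drawing says that two bonds break, C7-C9 and C2-O8, so the bridge leaves as carbon dioxide and the carbocycle ends as a benzene ring.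

What did the forecaster make of this? The forecaster reasoned that the collapse of the bicycle into a benzene ring and a very stable small molecule would be strongly downhill. It expected the transition state to sit on the reactant side of the path, so it called the saddle point early. The forecaster judged the extrusion an easy thermal process helped by the methoxy group on C2 and by the new benzene ring. For the geometry, it reasoned that the methoxy oxygen would stabilise positive character at C2 as C2-O8 stretched. It expected the departing O8 to carry negative charge well. C7 would have no comparable help, and the forecaster concluded that C7-C9 would lag. It guessed a C2-O8 distance at the saddle point beyond that of C7-C9.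

Now we turn to the calculation and take the bridge one end at a time. For the carbon-carbon end, the optimised structures have C7-C9 at 1.55 Å at the reactant end of the path and C7-C9 at 1.67 Å at the transition state. The forecast of 2.05 Å for C7-C9 was 0.38 Å too long. For the carbon-oxygen end, the same two structures have C2-O8 at 1.49 Å at the reactant end of the path and C2-O8 at 1.90 Å at the transition state. The forecast of 2.20 Å for C2-O8 was 0.30 Å too long.

Distances are one measure, and we want a second one. Charges are IAO charges and bond orders are Wiberg bond orders in the IAO basis, at B3LYP-D3(BJ)/def2-SVP. The two breaking bonds show a C7-C9 bond order of 0.73 at the transition state and a C2-O8 bond order of 0.44. C7-C9 has made 19% of its change in bond order, and C2-O8 has made 48% of its change in bond order. On average the two breaking bonds stand at 33% of their change in bond order. The blind forecast that the transition state would be early holds: the saddle point is early. Along the path C2-O8 changes before C7-C9, and the path runs in one stage.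

What about the rest of the molecule? The two drawn double bonds of the carbocycle show a C1-C10 bond order of 1.79 at the transition state and a C5-C4 bond order of 1.68. At C7 the calculation has a C7-C1 bond order of 1.05 and a C7-C5 bond order of 1.08. At C2 we read a C10-C2 bond order of 1.07 and a C2-C4 bond order of 1.06. Within the departing bridge there is an O8-C9 bond order of 1.33.

We have the geometry on the board, and energies come next. What follows is electronic energy at ωB97M-V/def2-TZVP on geometries from B3LYP-D3(BJ)/def2-SVP in the gas phase wherever nothing else is named, with each barrier counted from the minimum at the reactant end of the path. Across the whole step the calculation has a -46.1 kcal/mol reaction energy in electronic energy between the minima at the two ends of the path at ωB97M-V/def2-TZVP//B3LYP-D3(BJ)/def2-SVP in the gas phase. Now the climb itself. With the saddle point and the minima on both sides kept as optimised at B3LYP-D3(BJ)/def2-SVP, the barrier in electronic energy above the minimum at the reactant end of the path in the gas phase comes to 6.6 kcal/mol at B3LYP-D3(BJ)/def2-SVP, 6.3 kcal/mol at B3LYP/6-31G(d), 10.8 kcal/mol at M06-2X/def2-TZVP, 9.4 kcal/mol at PBE0-D3(BJ)/def2-SVP and 10.4 kcal/mol at ωB97M-V/def2-TZVP. The blind forecast of 22.0 kcal/mol for the barrier in electronic energy above the minimum at the reactant end of the path at ωB97M-V/def2-TZVP//B3LYP-D3(BJ)/def2-SVP in the gas phase was 11.6 kcal/mol too high.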